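Note to self on this step: `Fc1ccc([C:2]#[N+:7][O-:6])cc1.FC(F)(F)[C:5]#[CH:3]>>Fc1ccc(-[c:2]2[n:7][o:6][c:5](C(F)(F)F)[cH:3]2)cc1`. On the left, C2 carries a benzene ring with fluorine para to it. C2 is bonded to N7, which bears the formal plus charge, and O6 sits at the other end of that unit with the formal minus charge. In the other reactant, C5 carries the trifluoromethyl group, C3 carries a hydrogen, and the two are joined by a triple bond. Two bonds form, C2-C3 and O6-C5, and the product holds a ring of five atoms in which the trifluoromethyl group stands on C5, next to O6. As drawn, from left to right, this step is a 1,3-dipolar cycloaddition of a nitrile oxide to an alkyne.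

The saddle point and the minima on both sides were optimised at B3LYP-D3(BJ)/def2-SVP. At the saddle point the reacting atoms form a ring of five atoms. Every other level in these notes is a single point on those structures. So, what do I want to pin down? How high is the barrier of this step, how far does that number differ from level to level, and what does the reaction energy do meanwhile?

The setting, unless another is named: electronic energy, B3LYP-D3(BJ)/def2-SVP, the gas phase, with a barrier measured from the separated molecules. As the starting point for everything below, the calculation gives a barrier that comes to 9.0 kcal/mol above the separated molecules, in electronic energy at B3LYP-D3(BJ)/def2-SVP in the gas phase. For the whole step, the computed value is a reaction energy that comes to -83.4 kcal/mol between the separate, relaxed molecules of the two sides, in electronic energy at B3LYP-D3(BJ)/def2-SVP in the gas phase.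

Now only the basis set changes, and the functional stays: B3LYP-D3(BJ)/6-31G(d) is next. Here the barrier entry is a barrier that comes to 7.2 kcal/mol above the separated molecules, in electronic energy at B3LYP-D3(BJ)/6-31G(d)//B3LYP-D3(BJ)/def2-SVP in the gas phase. The whole step comes out as a reaction energy that comes to -86.8 kcal/mol between the separate, relaxed molecules of the two sides, in electronic energy at B3LYP-D3(BJ)/6-31G(d)//B3LYP-D3(BJ)/def2-SVP in the gas phase. Going from B3LYP-D3(BJ)/def2-SVP to B3LYP-D3(BJ)/6-31G(d)//B3LYP-D3(BJ)/def2-SVP, in electronic energy in the gas phase, lowers the barrier, counted from the separated molecules, by 1.8 kcal/mol.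

Next come two levels that share a basis set, PBE0-D3(BJ)/def2-TZVP and M06-2X/def2-TZVP. The single point with the former yields a barrier that comes to 10.9 kcal/mol above the separated molecules, in electronic energy at PBE0-D3(BJ)/def2-TZVP//B3LYP-D3(BJ)/def2-SVP in the gas phase. Its value for the whole step is a reaction energy that comes to -87.0 kcal/mol between the separate, relaxed molecules of the two sides, in electronic energy at PBE0-D3(BJ)/def2-TZVP//B3LYP-D3(BJ)/def2-SVP in the gas phase. Going from B3LYP-D3(BJ)/def2-SVP to PBE0-D3(BJ)/def2-TZVP//B3LYP-D3(BJ)/def2-SVP, in electronic energy in the gas phase, raises the barrier, counted from the separated molecules, by 1.9 kcal/mol.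

The other one of this pair yields a barrier that comes to 15.6 kcal/mol above the separated molecules, in electronic energy at M06-2X/def2-TZVP//B3LYP-D3(BJ)/def2-SVP in the gas phase. Across the whole step I note a reaction energy that comes to -82.2 kcal/mol between the separate, relaxed molecules of the two sides, in electronic energy at M06-2X/def2-TZVP//B3LYP-D3(BJ)/def2-SVP in the gas phase. Going from B3LYP-D3(BJ)/def2-SVP to M06-2X/def2-TZVP//B3LYP-D3(BJ)/def2-SVP, in electronic energy in the gas phase, raises the barrier, counted from the separated molecules, by 6.6 kcal/mol.

The final entry in my notes is ωB97X-D/6-311+G(d,p), which brings another functional and another basis set at once. The calculation there has a barrier that comes to 13.9 kcal/mol above the separated molecules, in electronic energy at ωB97X-D/6-311+G(d,p)//B3LYP-D3(BJ)/def2-SVP in the gas phase. For the whole step it has a reaction energy that comes to -83.9 kcal/mol between the separate, relaxed molecules of the two sides, in electronic energy at ωB97X-D/6-311+G(d,p)//B3LYP-D3(BJ)/def2-SVP in the gas phase. Going from B3LYP-D3(BJ)/def2-SVP to ωB97X-D/6-311+G(d,p)//B3LYP-D3(BJ)/def2-SVP, in electronic energy in the gas phase, raises the barrier, counted from the separated molecules, by 4.9 kcal/mol.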